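Student: What happens, bond by bond, when these two molecules react: `C=C[N:9]=[N+:1]=[N-:7].CC(C)/[CH:8]=[CH:2]\C>>C=C[N:9]1[N:1]=[N:7][C@H:8](C(C)C)[C@@H:2]1C`?

Tutor: Start with the bonds. Two have to be made, N9-C2 and N7-C8. N9 is the azide nitrogen that carries the vinyl group, and N7 is the nitrogen at the open end of the azide, with N1 between them. C2 is the alkene carbon that carries the methyl group, and C8 is the alkene carbon that carries the isopropyl group. As drawn, no atom loses a neighbour: N9-N1 drops to a single bond, and C2-C8 drops to a single bond. N1-N7 is drawn double on both sides of the arrow. The vinyl group on N9 is drawn unchanged as well. Closing both new bonds links the three nitrogens and the two alkene carbons, so the product holds a ring of five atoms.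

The step drawn here, read from left to right, is a 1,3-dipolar cycloaddition of an azide to an alkene.

Two conventions are needed now that we turn to numbers. For the path, charges are IAO charges and bond orders are Wiberg bond orders in the IAO basis. In what comes next, energies are given in electronic energy at B3LYP-D3(BJ)/def2-SVP in the gas phase and a barrier is counted from the complex of the two partners, unless something else is named.

Now let us walk along the path from the reactant end, keeping our eyes on N9 and C2, and on N7 and C8. Where do these atoms stand near the start of the stretch in which the bonds change? Once 4% of the stretch of the path in which the bonds change lies behind, the electronic energy at B3LYP-D3(BJ)/def2-SVP in the gas phase has come to 11.4 kcal/mol above the complex of the two partners; N9-C2 measures 2.52 Å (bond order 0.06), N7-C8 measures 2.61 Å (0.06).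

Where does the transition state lie? 44% of the stretch of the path in which the bonds change lies before the transition state.

How high is that transition state? The climb comes out as a 19.1 kcal/mol barrier at B3LYP-D3(BJ)/def2-SVP in the gas phase, in electronic energy, above the complex of the two partners. Beside it stands a 24.5 kcal/mol barrier at ωB97M-V/def2-TZVP//B3LYP-D3(BJ)/def2-SVP in the gas phase, in electronic energy, above the complex of the two partners.

How far have the two new bonds come at the transition state? Early or late is judged here by the bond orders: on average the two forming bonds have come 34% of their way at the transition state (early under 40%, late over 60%), which makes it early; the place on the way, in per cent of the stretch, is a second measure. Along the path the bonds change in one stage.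

Where do N9-C2 and N7-C8 stand further along the path? Once 74% of the stretch of the path in which the bonds change lies behind, the electronic energy at B3LYP-D3(BJ)/def2-SVP in the gas phase has come to 8.1 kcal/mol above the complex of the two partners; N9-C2 measures 1.90 Å (bond order 0.65), N7-C8 measures 1.77 Å (0.77).

At 74% of that stretch the path is not yet at its end: the energy there lies 32.0 kcal/mol above the minimum at the product end of the path. The step as a whole has a -23.9 kcal/mol reaction energy at B3LYP-D3(BJ)/def2-SVP in the gas phase, in electronic energy, between the minima at the two ends of the path.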